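Which bonds have to be made and broken in `CN(C)C(=O)c1cc[c:9]([C:7](=O)[N:5]=[N+:1]=[N-:3])cc1>>CN(C)C(=O)c1cc[c:9]([N:5]=[C:7]=O)cc1.[N:1]#[N:3]`?

The step drawn here, read from left to right, is a Curtius rearrangement.

One bond is new on the product side and two are gone: C9-N5 forms, C9-C7 breaks, and N5-N1 breaks. C7-N5, drawn single in the reactant, rises to a double bond. N1-N3 is drawn double on the left and triple on the right.

What stands on the left? A single molecule, an acyl azide. Its benzene ring bears a dimethylamide group on one carbon and, para to that carbon, the acyl azide group at C9. C7 is a carbonyl carbon, bonded to C9 and N5 and doubly bonded to its oxygen. N5 is doubly bonded to N1, and N1, with the formal plus charge, is doubly bonded to N3, with the formal minus charge.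

What stands on the right? Two molecules, neither with a formal charge. One is an aryl isocyanate on the same para-substituted ring: C9 bears N5, and C7 lies between N5 and its oxygen, with a double bond to each. The other is molecular nitrogen, made up of N1 and N3 alone.

What does each reacting atom hold on the two sides? C9 passes from C7 to N5 as its partner outside the ring. C7 has three neighbours on the left and two on the right. N5 has C7 and N1 as neighbours on the left, C7 and C9 on the right. None of these three atoms bears a hydrogen.

Reaction energies are differences between the separate, relaxed molecules of the two sides; both levels are run on one set of geometries, from B3LYP-D3(BJ)/def2-SVP; the comparison is of electronic energies in the gas phase.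

At B3LYP/def2-SVP this step's reaction energy is -47.4 kcal/mol; at B3LYP-D3(BJ)/def2-SVP it is -44.3 kcal/mol: the reaction energy shifts by +3.1 kcal/mol.

For this class (224 counted steps), the median shift is +3.2 kcal/mol and eight of ten fall between +2.4 kcal/mol and +3.8 kcal/mol; among those counted, this step lies inside that span.

Given a further step of the class, add 3.2 kcal/mol to the value at B3LYP/def2-SVP, and the result estimates its reaction energy at B3LYP-D3(BJ)/def2-SVP, with a margin of 0.8 kcal/mol, that span's farthest reach from its median; such a margin covers the move from one level to the other and says nothing of the error left at the second.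

This step by the rule: -47.4 kcal/mol plus 3.2 kcal/mol comes to -44.2 kcal/mol; the calculation at B3LYP-D3(BJ)/def2-SVP has -44.3 kcal/mol, a gap of 0.1 kcal/mol, inside the margin. B3LYP-D3(BJ)/def2-SVP puts this step's reaction energy too high: on the same geometries ωB97M-V/def2-TZVP gives -53.3 kcal/mol.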